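`C/[N:8]=[C:2](C)/[CH:6]=[C:3](/c1ccccc1F)[CH3:4]`

Start with the groups, reading the reactant from one end. N8 carries a methyl group and stands double-bonded to C2, which carries a methyl group of its own. C2 is joined to C6, a carbon with one hydrogen, and C6 is double-bonded to C3. C3 bears a phenyl ring with a fluorine beside its point of attachment, and it also bears a methyl group, C4, one of whose hydrogens is H4. Here is the step as drawn: `C/[N:8]=[C:2](C)/[CH:6]=[C:3](/c1ccccc1F)[CH3:4]>>C[NH:8]/[C:2](C)=[CH:6]\[C:3](c1ccccc1F)=[CH2:4]`. What has to change? The H4-C4 bond breaks and the H4-N8 bond forms. C4-C3 rises to a double bond, C3-C6 drops to a single bond, C6-C2 rises to a double bond, and C2-N8 drops to a single bond. As drawn, from left to right, this step is a [1,5] sigmatropic shift of hydrogen from a methyl group, cis to the imine carbon and facing the lone pair of nitrogen, to the nitrogen of a 1-azadiene, giving a dienamine.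

You have the saddle point and the minima on both sides optimised at B3LYP-D3(BJ)/def2-SVP, and every other level here is a single point on those structures. Two questions are open. How high is the barrier at each level? And how far does that number differ from level to level? What follows is electronic energy at B3LYP-D3(BJ)/def2-SVP in the gas phase, with each barrier counted from the reactant at its lowest located minimum, wherever nothing else is named. For the level of the geometry itself, the calculation gives a barrier of 22.2 kcal/mol at B3LYP-D3(BJ)/def2-SVP in the gas phase, in electronic energy, above the reactant at its lowest located minimum.

Now take the other levels, one at a time. Change the basis set and you have a barrier of 25.8 kcal/mol at B3LYP-D3(BJ)/6-31G(d)//B3LYP-D3(BJ)/def2-SVP in the gas phase, in electronic energy, above the reactant at its lowest located minimum. Keep that basis set and change the functional, and the computed value is a barrier of 27.8 kcal/mol at M06-2X/6-31G(d)//B3LYP-D3(BJ)/def2-SVP in the gas phase, in electronic energy, above the reactant at its lowest located minimum. What about the third functional? On the basis set of the geometry it comes out with a barrier of 20.2 kcal/mol at PBE0-D3(BJ)/def2-SVP//B3LYP-D3(BJ)/def2-SVP in the gas phase, in electronic energy, above the reactant at its lowest located minimum. On the triple-zeta basis set you get a barrier of 21.9 kcal/mol at PBE0-D3(BJ)/def2-TZVP//B3LYP-D3(BJ)/def2-SVP in the gas phase, in electronic energy, above the reactant at its lowest located minimum.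

And the two ends of the step? The level of the geometry has a 1.3 kcal/mol reaction energy at B3LYP-D3(BJ)/def2-SVP in the gas phase, in electronic energy, between the reactant and the product, each at its lowest located minimum. Taking the levels in the same order, you next meet a 5.1 kcal/mol reaction energy at B3LYP-D3(BJ)/6-31G(d)//B3LYP-D3(BJ)/def2-SVP in the gas phase, in electronic energy, between the reactant and the product, each at its lowest located minimum. After that stands a 4.9 kcal/mol reaction energy at M06-2X/6-31G(d)//B3LYP-D3(BJ)/def2-SVP in the gas phase, in electronic energy, between the reactant and the product, each at its lowest located minimum. The third functional gives a 0.7 kcal/mol reaction energy at PBE0-D3(BJ)/def2-SVP//B3LYP-D3(BJ)/def2-SVP in the gas phase, in electronic energy, between the reactant and the product, each at its lowest located minimum on the first of its basis sets. On the second it gives a 1.0 kcal/mol reaction energy at PBE0-D3(BJ)/def2-TZVP//B3LYP-D3(BJ)/def2-SVP in the gas phase, in electronic energy, between the reactant and the product, each at its lowest located minimum.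

So what is the shift at each level, counted against the level of the geometry? Go through them in the same order. Begin with the change of basis set: from B3LYP-D3(BJ)/def2-SVP to B3LYP-D3(BJ)/6-31G(d)//B3LYP-D3(BJ)/def2-SVP the barrier, counted from the reactant at its lowest located minimum, rises by 3.6 kcal/mol; both barriers are in electronic energy in the gas phase. Now the second functional: from B3LYP-D3(BJ)/def2-SVP to M06-2X/6-31G(d)//B3LYP-D3(BJ)/def2-SVP the barrier, counted from the reactant at its lowest located minimum, rises by 5.6 kcal/mol; both barriers are in electronic energy in the gas phase. Then the third, on the basis set of the geometry: from B3LYP-D3(BJ)/def2-SVP to PBE0-D3(BJ)/def2-SVP//B3LYP-D3(BJ)/def2-SVP the barrier, counted from the reactant at its lowest located minimum, falls by 2.0 kcal/mol; both barriers are in electronic energy in the gas phase. Finally, on the triple-zeta basis set, from B3LYP-D3(BJ)/def2-SVP to PBE0-D3(BJ)/def2-TZVP//B3LYP-D3(BJ)/def2-SVP the barrier, counted from the reactant at its lowest located minimum, moves by 0.3 kcal/mol: the two values count as about the same; both barriers are in electronic energy in the gas phase.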